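`C/[N:2]=[N+:1](\C)[N-:7]C(=O)C(F)(F)F.[CH:4]#[CH:5]>>C[N:2]1[N:1](C)[N:7](C(=O)C(F)(F)F)[CH:5]=[CH:4]1`

`CN(C)C(=O)[N-:7]/[N+:1](C)=[N:2]/C.[CH:4]#[CH:5]>>CN(C)C(=O)[N:7]1[N:1](C)[N:2](C)[CH:4]=[CH:5]1`

Each of the two reactions drawn here, read from left to right, is a 1,3-dipolar cycloaddition of an azimine to an alkyne.

The two structures differ at a single place: the group on N7, which is trifluoroacetyl in the trifluoroacetyl member and dimethylcarbamoyl in the dimethylcarbamoyl member. Each group is bound to N7 through its carbonyl carbon, and that carbon carries a trifluoromethyl group in the one case and a dimethylamino group in the other. The rest of the drawing is shared. Each azimine is an open chain of three nitrogens, N2, N1 and N7, with a methyl group on N2 and another on N1; N1 bears the formal positive charge, N7 the formal negative charge, and N2-N1 is drawn as a double bond. The partner in both members is acetylene, with C4 and C5 joined by a triple bond. Two bonds form, N2-C4 and N7-C5, and no bond is drawn as breaking. N2-N1 drops to a single bond, and C4-C5 is a double bond in the product. N7 gains the new bond to C5, which places the varied group directly on an atom that gains a bond. Each product is a neutral five-membered ring of N7, N1, N2, C4 and C5, with the varied group still on N7.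

Each structure is the one optimised in the gas phase, and the solvent model is laid on it by a single point; electronic energy and the level B3LYP-D3(BJ)/def2-SVP hold for every barrier here; the zero of both barriers is the separated molecules; no lower barrier is named where the two lie within 1.0 kcal/mol. In the gas phase the calculation gives 6.5 kcal/mol for the trifluoroacetyl member and 9.7 kcal/mol for the dimethylcarbamoyl member; the gap is 3.2 kcal/mol, and the lower barrier is the trifluoroacetyl member's. In a conductor-like polarizable continuum model of toluene, the trifluoroacetyl member has a barrier of 9.5 kcal/mol and the dimethylcarbamoyl member one of 11.9 kcal/mol; the trifluoroacetyl member's is the lower by 2.4 kcal/mol. The trifluoroacetyl member's barrier moves by +3.0 kcal/mol from the gas phase to the conductor-like model of toluene, the dimethylcarbamoyl member's by +2.2 kcal/mol; the gap between the two, counted as the dimethylcarbamoyl member's barrier less the trifluoroacetyl member's, changes from +3.2 kcal/mol to +2.4 kcal/mol, by 0.8 kcal/mol. Over 532 counted pairs, made of 359 reactions of this class, by size, the median move is 2.0 kcal/mol for a barrier and 0.6 kcal/mol for a gap, and eight gaps of ten move by 1.2 kcal/mol or less; counted over the 355 pairs whose gap is called in the gas phase: the same order in the conductor-like model of toluene in 325, the other order in 2, too close to call in 28; this pair is among those counted. Turning to a further pair of the class, the gap in the gas phase stands for the gap in the conductor-like model of toluene, give or take 1.2 kcal/mol in eight cases of ten; the barriers themselves move at least twice as far: 2.0 kcal/mol in the median against 0.6 kcal/mol; how true the continuum model is lies outside these numbers. The gap of this pair moves by 0.8 kcal/mol, which lies within the 1.2 kcal/mol of eight in ten; the trifluoroacetyl member has the lower barrier in the gas phase and in the conductor-like model of toluene alike: the order holds.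

How often such an estimate holds was counted on some computed cases of the class; for further cases it may hold less often.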